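`C[C:9](=[O:8])[C:6](c1ccccn1)=[C:7]=[O:4].CO[C:10]#[CH:5]>>CO[c:10]1[c:7](=[O:4])[c:6](-c2ccccn2)[c:9](C)[o:8][cH:5]1`

`C[C:9](=[O:8])[C:6](c1ccccn1)=[C:7]=[O:4].C[C:10]#[CH:5]>>C[c:9]1[o:8][cH:5][c:10](C)[c:7](=[O:4])[c:6]1-c1ccccn1`

Each of the two reactions drawn here, read from left to right, is a [4+2] cycloaddition of an alpha-oxoketene with an alkyne to a 4H-pyran-4-one.

The two structures differ at one place: the methoxy member has a methoxy group on C10 of the alkyne, and the methyl member has a methyl group there. C10 is one end of a new bond, C7-C10, so the group that varies stands directly on a reacting atom.

The other partner is the same molecule in both reactions. In this alpha-oxoketene, C6 carries a pyridine ring, bound through the ring carbon next to its nitrogen, and is double-bonded to the ketene carbon C7, which holds O4. C6 also carries the acetyl carbon C9, with its oxygen O8 and a methyl group. Each alkyne is terminal, with a hydrogen on C5.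

Two bonds form in both members: C7-C10 and O8-C5, the second joining the ketone oxygen to the hydrogen-bearing alkyne carbon. No bond breaks as drawn. O8-C9 drops to a single bond, C9-C6 rises to a double bond, C6-C7 drops to a single bond, and C5-C10 goes from triple to double.

Each product holds a six-membered ring with one oxygen in it. Its atoms run O8, C5, C10, C7, C6, C9, with O4 as the carbonyl oxygen on C7, the pyridine ring on C6, and the methyl group on C9.

Which barrier is the lower is said only for gaps over 1.0 kcal/mol; the two barriers have one kind of zero: the separated molecules; the barriers are told in electronic energy, in the gas phase; no structure is optimised anew for either level: the geometries are those of B3LYP-D3(BJ)/def2-SVP.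

The barriers at M06-2X/def2-TZVP are 30.2 kcal/mol for the methoxy member and 29.0 kcal/mol for the methyl member; the methyl member's is the lower by 1.2 kcal/mol.

The methoxy member's barrier stands at 28.4 kcal/mol and the methyl member's at 28.0 kcal/mol at ωB97M-V/def2-TZVP; with 0.4 kcal/mol between the two, the barriers are too close to call.

The methoxy member's barrier moves by -1.8 kcal/mol from M06-2X/def2-TZVP to ωB97M-V/def2-TZVP, the methyl member's by -1.0 kcal/mol: the gap (the methyl member's barrier less the methoxy member's) goes from -1.2 kcal/mol to -0.4 kcal/mol and so moves by 0.8 kcal/mol.

Among 333 counted pairs that 229 reactions of the class form, a gap moves by 0.3 kcal/mol in the median where a barrier moves by 0.9 kcal/mol (sizes alone), and by 0.5 kcal/mol or less in eight pairs of ten; 231 of the pairs have a gap that is called at M06-2X/def2-TZVP: at ωB97M-V/def2-TZVP the order is kept in 212 of these, turned round in none and too close to call in 19; this pair is one of those counted.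

Should a further pair of this class come up, what the gap is at M06-2X/def2-TZVP serves as the estimate at ωB97M-V/def2-TZVP, and 0.5 kcal/mol is what eight of ten keep within; a single barrier is another matter: its median move, 0.9 kcal/mol, is at least twice the gap's, 0.3 kcal/mol; how true either level is lies outside these numbers.

With 0.8 kcal/mol, the move of this pair's gap lies beyond the 0.5 kcal/mol that eight of ten keep; the order of the two is called at M06-2X/def2-TZVP and too close to call at ωB97M-V/def2-TZVP.

How often such an estimate holds was counted on some computed cases of the class; for further cases it may hold less often.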